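Bonds to break in `COC(=O)[C:1]1=[C:9](C2CC2)[CH2:8][C:6](=[O:7])[CH2:4]1>>COC(=O)[C:1]([C:9](C1CC1)=[CH2:8])=[CH2:4].[C-:6]#[O+:7]`: C8-C6 and C4-C6, both at the carbonyl carbon C6, and no new bond joins two atoms that stood apart on the left.

The step drawn here, read from left to right, is a cheletropic loss of carbon monoxide from a cyclic ketone to a diene.

Left side first, one molecule. It is a five-membered all-carbon ring: walk it as C1, C9, C8, C6, C4 and back to C1. C6 is the ketone carbon, double-bonded to O7, with a methylene on each side of it, C8 and C4. C9-C1 is the ring's carbon-carbon double bond. C1 carries the methyl ester group, and C9 carries a cyclopropyl ring.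

Right side, two molecules. One is the open-chain diene `[CH2:4]=[C:1]([C:9](=[CH2:8])C1CC1)C(=O)OC`, whose four-carbon backbone runs C4, C1, C9, C8, with C4 and C8 as its two methylene ends. The other is carbon monoxide, `[C-:6]#[O+:7]`, made of C6 and O7 alone, drawn with a formal negative charge on C6 and a formal positive charge on O7.

Now the bonds inside the backbone. C1-C4 rises to a double bond, C8-C9 rises to a double bond, and C9-C1 drops to a single bond. C6-O7 is drawn double in the ketone and triple in carbon monoxide.

Each reaction energy is taken between the separate, relaxed molecules of the two sides; the comparison is of electronic energies in the gas phase; both levels are run on one set of geometries, from B3LYP-D3(BJ)/def2-SVP.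

For this step the calculation gives a reaction energy of 35.7 kcal/mol at B3LYP/def2-SVP and of 37.9 kcal/mol at B3LYP-D3(BJ)/def2-SVP, a shift of +2.2 kcal/mol.

In this class, with 454 steps counted, the shift has a median of +3.7 kcal/mol, eight of ten from +2.7 kcal/mol to +4.2 kcal/mol; this step, one of those counted, lies under that span.

With a further step of this class in hand, the class's rule gives its reaction energy at B3LYP-D3(BJ)/def2-SVP as the one at B3LYP/def2-SVP plus 3.7 kcal/mol, with a margin of 1.0 kcal/mol, as far as that span reaches from the median; it is the shift's spread that the margin measures: how near either level comes to the true value is another matter.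

For this step the rule yields 35.7 kcal/mol plus 3.7 kcal/mol, that is 39.4 kcal/mol; at B3LYP-D3(BJ)/def2-SVP the calculation gives 37.9 kcal/mol, a gap of 1.5 kcal/mol, outside the margin. On the same geometries the more reliable ωB97M-V/def2-TZVP gives this step a reaction energy of +30.7 kcal/mol.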